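The forecaster thought at once of a shift of the methoxy group from one end of a three-carbon unit to the other. The structures are the reactant `[H]/N=[C:2](\[O:5]C)[CH:9]=[C:3](C)C` and the product `C[O:5][C:3](C)(C)[CH:9]=[C:2]=N`. In the reactant O5 is bonded to C2, which also bears the imine nitrogen, and C9 stands between C2 and C3, which carries two methyl groups. In the product O5 is bonded to C3. Between the two pictures C3-O5 forms and C2-O5 breaks. C3-C9 drops to a single bond, and C2-C9 rises to a double bond. The reacting atoms C2, C9, C3 and O5 make up a ring of four atoms at the saddle point.

The forecaster reasoned that the two methyl groups would steady positive character developing at C3. It reasoned that the nitrogen at C2 could take up electron density as the bond from C2 to the oxygen stretches. The forecaster pictured a transition state with the flavour of an ion pair, and it thought that the positive charge would be spread over the three carbons while the oxygen would be partly negative. That help was expected to bring the barrier down. The forecaster held that a shift through a four-membered arrangement would still be costly, and it thought that the gas phase would do nothing to ease the separation of charge. The forecaster argued that the product should give up the conjugation of the reactant, so it expected an uphill step. A transition state resembling the product was therefore expected. The breaking bond was expected to be the longer of the two at that point, with the oxygen expected to be closer to C3 than to C2.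

Now the calculation, geometry before energy. At the saddle point it gives lengths of 2.05 Å for C3-O5 and 2.01 Å for C2-O5 at the transition state. How far each bond has changed needs a definition: the bond orders are of Wiberg's kind, in the IAO basis and the charges are IAO charges, at B3LYP-D3(BJ)/def2-SVP on the data set's geometries. The calculation gives a C3-O5 bond order of 0.38 at the transition state and a C2-O5 bond order of 0.35. On how far each has come: C3-O5 stands at 40% of its change in bond order, and C2-O5 stands at 67% of its change in bond order. For the pair, on average the two forming and breaking bonds stand at 53% of their change in bond order. The carbon skeleton shows a C3-C9 bond order of 1.31 and a C2-C9 bond order of 1.40. The charges found by the calculation are a charge of 0.24 e on C3, a charge of 0.32 e on C2 and a charge of -0.53 e on O5.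

The energies need a convention: what follows is electronic energy at B3LYP-D3/TZVP in the gas phase wherever nothing else is named, with each barrier counted from the reactant as the data set optimised it on its own. The energies are the RGD1 data set's own, at B3LYP-D3/TZVP; the set assigned the saddle point to this reaction with a trained classifier and reports no path followed from it at a DFT level; bond orders and charges are ours, at B3LYP-D3(BJ)/def2-SVP on the data set's geometries. For the forward direction the calculation gives a barrier of 64.1 kcal/mol in electronic energy at B3LYP-D3/TZVP in the gas phase (above the reactant as the data set optimised it on its own). Between the two sides it gives a reaction energy of 18.8 kcal/mol in electronic energy at B3LYP-D3/TZVP in the gas phase (between the molecules of the two sides, each as the data set optimised it on its own). For the way back it gives a reverse barrier of 45.3 kcal/mol in electronic energy at B3LYP-D3/TZVP in the gas phase (above the product as the data set optimised it on its own).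

The verdicts come item by item. On the height of the saddle point: the blind forecast of 42.0 kcal/mol for the barrier in electronic energy at B3LYP-D3/TZVP in the gas phase (above the reactant as the data set optimised it on its own) came out 22.1 kcal/mol too low. On its position between the two sides: the blind forecast that the transition state would be late does not hold: the transition state is central. On the forming bond: the blind forecast of 1.95 Å for C3-O5 at the transition state came out 0.10 Å too short, which counts as a hit. On the breaking bond: the forecast of 2.10 Å for C2-O5 came out 0.09 Å too long, which counts as a hit.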